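Start at the reactant end of the path, where no bond has started to change and there are still two separate molecules. The step as drawn is `[CH:4]#[N+:1][NH-:8].CNC(=O)[CH:6]=[CH2:7]>>CNC(=O)[C@@H:6]1[NH:8][N:1]=[CH:4][CH2:7]1`. The step drawn here, read from left to right, is a 1,3-dipolar cycloaddition of a nitrile imine to an alkene.

On the left stands the nitrile imine, `[CH:4]#[N+:1][NH-:8]`, a chain of three heavy atoms. C4 carries one hydrogen and is joined to N1 by a triple bond. N1 carries the formal plus charge and is joined by a single bond to N8, which carries one hydrogen and the formal minus charge. Each end of this chain bears a hydrogen and no other group.

Beside it stands the alkene, `CNC(=O)[CH:6]=[CH2:7]`. Its double bond runs between C6 and C7. C7 is a bare methylene end with two hydrogens. C6 carries one hydrogen and the carbonyl carbon of an amide group, whose nitrogen bears a methyl group and a hydrogen. The amide group therefore sits directly on one carbon of the alkene, and the other carbon has no substituent at all.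

Now to the bonds. Two bonds form. C4-C7 forms and joins the carbon end of the nitrile imine to the methylene end of the alkene. N8-C6 forms and joins the nitrogen end of the nitrile imine to the alkene carbon that bears the amide group. C7-C6 drops to a single bond. C4-N1 goes from the triple bond on the left to a double bond on the right. N1-N8 is drawn as a single bond on both sides. The amide group and its methyl group are spectators as drawn, with none of their bonds on the list of changes.

The product is `CNC(=O)[C@@H:6]1[NH:8][N:1]=[CH:4][CH2:7]1`, a neutral five-membered ring that runs C6, N8, N1, C4, C7 and back to C6. In this ring C4 keeps its hydrogen, N8 keeps its hydrogen, and C7 is a methylene group between C4 and C6. C6 holds the amide group and is a stereocentre as drawn, with N8 as its ring neighbour on one side and C7 on the other.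

At the saddle point the reacting atoms form a ring of five atoms, and the amide carbonyl group is s-trans to the reacting C6-C7 double bond.

How far a bond has come means the share that it has made of its change in Wiberg bond order between the path's two ends; energies are electronic, at B3LYP-D3(BJ)/def2-SVP, in the gas phase, counted from the complex of the two partners. The barrier comes to 8.4 kcal/mol, the reaction energy to -59.4 kcal/mol. At the saddle point C4-C7 measures 2.31 Å (bond order 0.27) and N8-C6 measures 2.47 Å (bond order 0.20). At the saddle point the two forming bonds have come 23% of their way on the mean; its class, 273 steps computed alike, has a median of 23%, with eight of ten from 19% to 26%: this step lies inside that span. Up to a reaction energy of -56.0 kcal/mol, their median, these steps make up the more downhill half, with saddle points at a median of 22%; the other half at 25%: in this class the bonds have come less far at the saddle points of the more downhill steps; this step is of the more downhill half. Beside two other classes computed alike, from the most downhill on, each with its median reaction energy and the median of how far the bonds have come at its saddle points: this step's class, 273 steps: -56.0 kcal/mol, 23%; a ring closure of an alpha-diazoimine to a 1,2,3-triazole, 54 steps: -22.4 kcal/mol, 20%; an ester pyrolysis (syn elimination of an acid from a carboxylic or carbonic ester), 54 steps: +9.6 kcal/mol, 53%. Eight of ten or more of the steps of this step's class keep within 4 points of its median; allow for as much on a next step of the class; less far the more downhill that next step is.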